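Start at the reactant end, where every bond stands as drawn. One partner is the alkyne `[CH:2]#[C:4]C(C)(C)[N+](=O)[O-]`, the other the borane `C[BH:1]C`. In the alkyne, the triple bond C4-C2 joins C2, the terminal carbon with its hydrogen, to C4, which is bonded to a carbon carrying two methyl groups and a nitro group. The borane has B1 with two methyl groups and one hydrogen, H1.

Written out with labels, the step is `CC(C)([N+](=O)[O-])[C:4]#[CH:2].C[BH:1]C>>CC(C)([N+](=O)[O-])[C:4](=[CH2:2])[B:1](C)C`.

As drawn, from left to right, this step is a hydroboration of an alkyne by a free monomeric borane, boron and hydrogen adding to one side over four centres.

Reading the labels across the arrow, B1 ends up on C4, the inner carbon, and H1 ends up on C2, the terminal one. So two bonds form, C4-B1 and C2-H1, and one breaks, B1-H1. C4-C2 drops to a double bond. The product `[CH2:2]=[C:4]([B:1](C)C)C(C)(C)[N+](=O)[O-]` has a methylene end at C2, and C4 carries both the boron and the carbon with the nitro group. The nitro group itself stays as drawn on both sides. The four atoms to keep an eye on are B1, H1, C4 and C2.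

The setting, unless another is named: electronic energy, B3LYP-D3(BJ)/def2-SVP, the gas phase, with a barrier measured from the complex of the two partners. Bond orders are Wiberg bond orders in the IAO basis.

Where do B1, C4 and H1 stand on the way up to the top of the climb, and how much energy does that point cost? 25% of the way along the stretch of the path in which the bonds change, the electronic energy at B3LYP-D3(BJ)/def2-SVP in the gas phase lies 6.3 kcal/mol above the complex of the two partners; C4-B1 measures 2.15 Å (bond order 0.28), C2-H1 measures 2.15 Å (0.03), B1-H1 measures 1.22 Å (0.89).

How high is the top of the climb? In the calculation the climb comes out as a barrier of 6.7 kcal/mol in electronic energy above the complex of the two partners at B3LYP-D3(BJ)/def2-SVP in the gas phase. Beside it stands a barrier of 6.8 kcal/mol in electronic energy above the complex of the two partners at ωB97M-V/def2-TZVP//B3LYP-D3(BJ)/def2-SVP in the gas phase.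

Where does the transition state lie? 35% of the stretch of the path in which the bonds change lies before the transition state.

How far have the three bonds moved at that point? The three forming and breaking bonds have made 18% of their change in bond order at the transition state, on average: by that measure (under 40% early, over 60% late) it is early; where it lies on the way, in per cent of the stretch, is another measure. For the bonds C4-B1, C2-H1 and B1-H1, along the path the bonds change in one stage.

H1 is the atom that leaves B1 for C2. The bonds to read next are C2-H1 and B1-H1, along with C4-B1: 76% of the way along the stretch of the path in which the bonds change, the electronic energy at B3LYP-D3(BJ)/def2-SVP in the gas phase lies 16.3 kcal/mol below the complex of the two partners; C4-B1 measures 1.58 Å (bond order 0.87), C2-H1 measures 1.16 Å (0.74), B1-H1 measures 1.63 Å (0.18).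

From the point at 76% of that stretch the energy has 32.3 kcal/mol yet to fall to the minimum at the product end of the path. For the step as a whole, the calculation gives a reaction energy that comes to -48.6 kcal/mol in electronic energy between the minima at the two ends of the path at B3LYP-D3(BJ)/def2-SVP in the gas phase.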